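`CCC[C:9]#[N+:8][S-:5].c1coc([CH:6]=[CH2:4])c1>>CCC[C:9]1=[N:8][S:5][C@@H:6](c2ccco2)[CH2:4]1`

`COC(=O)C[C:9]#[N+:8][S-:5].c1coc([CH:6]=[CH2:4])c1>>COC(=O)C[C:9]1=[N:8][S:5][C@H:6](c2ccco2)[CH2:4]1`

As drawn, from left to right, either reaction is a 1,3-dipolar cycloaddition of a nitrile sulfide to an alkene.

The single change between the two structures is the group on C9: the propyl member carries a propyl chain there, and the (methoxycarbonyl)methyl member carries a methylene that links C9 to a methyl ester. The rest of the drawing is common to both reactions. The nitrile sulfide is a chain of C9, N8 and S5, with C9 triply bonded to N8, a formal positive charge on N8 and a formal negative charge on S5. Its partner is a furan ring bearing a vinyl group: C6 is the vinyl carbon attached to the ring, and C4 is the terminal methylene.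

Two bonds form. C9-C4 joins the nitrile carbon to the terminal methylene, and S5-C6 joins the sulfur to the vinyl carbon on the furan ring. No bond is drawn as breaking. C4-C6 drops to a single bond, and the triple bond C9-N8 is drawn as a double bond in the product. The changed group stands directly on C9, an atom that gains a bond.

Each product holds a five-membered ring of three carbons, one nitrogen and one sulfur. The furan ring stands on C6, now a stereocentre, and the group that differs stays on C9.

Each structure is the one optimised at B3LYP-D3(BJ)/def2-SVP, whatever the level of its energy; both members' barriers are counted from the separated molecules; the numbers compared are electronic energies in the gas phase; two barriers that lie 1.0 kcal/mol or less apart count as too close to call.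

For the propyl member the barrier at M06-2X/def2-TZVP is 9.9 kcal/mol, for the (methoxycarbonyl)methyl member it is 8.6 kcal/mol; the gap is 1.3 kcal/mol, and the lower barrier is the (methoxycarbonyl)methyl member's.

At ωB97M-V/def2-TZVP the barrier is 8.6 kcal/mol for the propyl member and 7.5 kcal/mol for the (methoxycarbonyl)methyl member; between the two lies a gap of 1.1 kcal/mol, the (methoxycarbonyl)methyl member being the lower.

From M06-2X/def2-TZVP to ωB97M-V/def2-TZVP the propyl member's barrier moves by -1.3 kcal/mol and the (methoxycarbonyl)methyl member's by -1.1 kcal/mol; the gap between the two, counted as the (methoxycarbonyl)methyl member's barrier less the propyl member's, changes from -1.3 kcal/mol to -1.1 kcal/mol, by 0.2 kcal/mol.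

Over 1,039 counted pairs, made of 586 reactions of this class, by size, the median move is 1.3 kcal/mol for a barrier and 0.3 kcal/mol for a gap, and eight gaps of ten move by 0.5 kcal/mol or less; the order that is called at M06-2X/def2-TZVP, in 696 pairs, stands at ωB97M-V/def2-TZVP in 641, is turned round in none and is too close to call in 55; the count holds this pair too.

When a further pair of the class is taken up, take the gap at M06-2X/def2-TZVP as the estimate of the gap at ωB97M-V/def2-TZVP, usually to within 0.5 kcal/mol; against a gap's 0.3 kcal/mol, a barrier's own median move is 1.3 kcal/mol: twice as much or more; how true either level is lies outside these numbers.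

For this pair the gap's move is 0.2 kcal/mol: within the 0.5 kcal/mol of eight in ten; the pair's order holds: the (methoxycarbonyl)methyl member has the lower barrier at M06-2X/def2-TZVP and at ωB97M-V/def2-TZVP.

How often such an estimate holds was counted on some computed cases of the class; for further cases it may hold less often.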